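In `CC[C:3](C(=O)OC)=[N+:7]=[N-:4].[CH:2]#[CH:1]>>CC[C@@:3]1(C(=O)OC)[N:7]=[N:4][CH:1]=[CH:2]1`, the reacting carbon C3 of the diazo compound carries an ethyl group and a methyl ester group besides the nitrogen N7, and the terminal nitrogen N4 is bonded to N7 alone, while the reacting carbons C1 and C2 of acetylene carry one hydrogen each. As drawn, from left to right, this step is a 1,3-dipolar cycloaddition of a diazo compound to an alkyne. The left side holds two molecules: an open-chain diazo ester with a formal positive charge on N7 and a formal negative charge on N4, and acetylene itself, with its triple bond C2-C1. The right side holds one molecule, `CC[C@:3]1(C(=O)OC)[CH:2]=[CH:1][N:4]=[N:7]1`, an uncharged ring of five atoms that runs C3, N7, N4, C1, C2 and back to C3. Two bonds are new on the product side: C3-C2 forms between the diazo carbon and one alkyne carbon, and N4-C1 forms between the terminal nitrogen and the other alkyne carbon. No bond is gone outright, and no atom leaves either partner. C3-N7 drops to a single bond, and C2-C1 is drawn double in the ring. C3 is a stereocentre in the product, drawn with one defined configuration. By reaction energy is meant the difference between the separate, relaxed molecules of the two sides; electronic energies in the gas phase are used throughout; the geometries come from B3LYP-D3(BJ)/def2-SVP and stay the same at both levels. From B3LYP/def2-SVP to B3LYP-D3(BJ)/def2-SVP this step's reaction energy goes from -40.1 kcal/mol to -46.2 kcal/mol, a shift of -6.1 kcal/mol. Within the class, over 479 counted steps, the shift has its median at -7.3 kcal/mol; -9.5 kcal/mol to -5.5 kcal/mol holds eight of ten; this step is among those counted and lies inside that span. Given a further step of the class, take 7.3 kcal/mol off the value at B3LYP/def2-SVP, and the result estimates that step's reaction energy at B3LYP-D3(BJ)/def2-SVP, give or take 2.2 kcal/mol, that span's farthest reach from its median; that margin is on the change of level alone. Worked on this step, -40.1 kcal/mol less 7.3 kcal/mol makes -47.4 kcal/mol; the value computed at B3LYP-D3(BJ)/def2-SVP is -46.2 kcal/mol; the two values lie 1.2 kcal/mol apart, inside the margin.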